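`C=C1C(=O)O[C@H]2C[C@](C)(/C=C/C(=O)CC)[C:3](=[O:6])C[C@@H]12.[RuH2:4]<-1<-2(<-[C-]#[O+])<-[P](C)(CC[NH:1]2CC[P]1(C)C)C`

I begin with the organic partner, a cyclohexanone fused to a methylene lactone, and I look for what holds it to the ruthenium dihydride. I see the step here, with ketone C3-O6 as the reacting end: `C=C1C(=O)O[C@H]2C[C@](C)(/C=C/C(=O)CC)[C:3](=[O:6])C[C@@H]12.[RuH2:4]<-1<-2(<-[C-]#[O+])<-[P](C)(CC[NH:1]2CC[P]1(C)C)C>>C=C1C(=O)O[C@H]2C[C@](C)(/C=C/C(=O)CC)[C@H:3]([O-:6])C[C@@H]12.[RuH+:4]<-1<-2(<-[C-]#[O+])<-[P](C)(CC[NH:1]1CC[P]2(C)C)C`. At the start the two molecules lie together as a single complex. Behind both energies and geometries stands a neural network potential named OrbMol v2. In the starting complex Ru4 bears carbon monoxide and an amine pincer with two dimethylphosphino arms. Ru4 also holds H4 and a further hydride, and N1 holds H1. By the drawing, C3-H4 forms while Ru4-H4 breaks. What happens here is a hydride transfer from ruthenium to a carbonyl carbon, which gives an ion pair. The step ends at an ion pair, in which O6 is held by H1 on N1.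

The forecaster saw the structures, the type of step, the method and a remark on the start, and no number. The forecaster took the hydrides across the metal from each other as the key feature and reasoned that each pushes on the bond opposite it, leaving H4 loosely held and very hydridic. It judged that the small, electron-rich dimethylphosphino arms add donation with little crowding, while the carbon monoxide withdraws only modestly, and it expected a facile transfer. It reasoned that H1 polarises the carbonyl as H4 approaches C3 and later keeps the developing alkoxide beside the cation, a contact it held to matter greatly in the gas phase, where parting charges is costly. It placed the ion pair modestly uphill, alive only through O6 staying near H1 and the open metal site. It judged that the quaternary carbon beside the ketone, bearing a methyl and the enone chain, hinders one face and adds to the barrier, while electron-withdrawing substituents help slightly by making C3 more electrophilic. It reasoned that a mildly endothermic step puts the saddle point somewhat late, but mistakenly took late to mean H4 kept tight to the heavy metal and still far from C3, which describes an early saddle; in a late one H4 has largely moved to C3.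

Now the calculation. How far has H4 gone? C3-H4 is 1.72 Å in the transition state, and at the saddle point Ru4-H4 reads 1.74 Å. For C3-H4 at the saddle point the guess stood at 1.55 Å, 0.17 Å too short, and the guess for Ru4-H4 in the transition structure, 1.83 Å, turned out 0.09 Å too long. The angle Ru4-H4-C3 measures 147° in the transition structure. Ru4-N1 is 2.19 Å at the saddle. What about O6 and H1? O6-C3 measures 1.24 Å in the transition state, and N1-H1 is 1.02 Å in the transition state. O6···H1 reads 2.41 Å in the transition structure, and the angle N1-H1-O6 is 146° in the transition state. At the end H4 still bridges to Ru4, a contact that is not drawn. No bond lengths are given for the start and the end, as too few were checked.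

OrbMol v2 imitates ωB97M-V/def2-TZVPD; a small network taught at that level on like steps corrected the electronic energies. I turn to the energies now. Values are gas-phase electronic energy, measured from the starting form. I find a saddle point 3.7 kcal/mol above the start. The barrier is counted from one arrangement and conformer of the partners, and a lower one is not ruled out. The guess of 10.0 kcal/mol for the barrier ended up 6.3 kcal/mol too high. The end lies 3.2 kcal/mol below the start, and I note a return barrier of 6.9 kcal/mol. For the end minus the start the guess came to 5.0 kcal/mol, 8.2 kcal/mol too high. Electronic energies contain no zero-point energy, while a hydrogen moves in this step.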